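Start with the groups you can read off this step as drawn, `O=[C:3](O)[O:9][CH2:6][O:5]O>>[O:9]=[CH2:6].O=[C:3](O)[O:5]O`: C3 carries a carbonyl oxygen and a hydroxyl group, C6 carries two hydrogens, and O5 carries a hydroxyl group. What is called its class here: steps of two public data sets, computed anew, whose bonds form, break and change in order between the same elements and in the same pattern as this one's.

What is the reactant, then? It is a single molecule, and if you read along its backbone you pass C3, O9, C6 and O5 in turn. C3 is the carbon of a carbonic acid unit. O9 is the oxygen that links this unit to the methylene group at C6. O5 and its hydroxyl group make up a hydroperoxy group on that same methylene carbon. You can see that C6 therefore holds two oxygens, O9 and O5, and that O9 is bonded to both carbons.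

Which bonds change? Take them one at a time. C3-O5 is the new bond. C3-O9 breaks, and C6-O5 breaks in the same step. C6-O9 rises to a double bond. That makes one bond formed, two broken and one raised in order, and all four lie among the same four atoms. What about the oxygen-oxygen bond at O5, and the bonds to hydrogen? They stand outside the change, and no hydrogen moves. At the saddle point, the reacting atoms C3, O9, C6 and O5 form a ring of four atoms.

And what comes out? Two molecules do: formaldehyde, `[CH2:6]=[O:9]`, with its new double bond between C6 and O9, and peroxycarbonic acid, `O=[C:3](O)[O:5]O`, in which C3 now bears O5 in place of O9.

On geometries from B3LYP-D3(BJ)/def2-SVP throughout: electronic energies in the gas phase, with barriers from the minimum at the reactant end of the path. At M06-2X/def2-TZVP this step's barrier is 60.9 kcal/mol, at ωB97M-V/def2-TZVP 57.3 kcal/mol: a move by -3.6 kcal/mol. The 112 steps of its class computed alike show -3.6 kcal/mol in the median for that change, eight of ten between -5.0 kcal/mol and -2.8 kcal/mol: this step lies inside that span. In eight of ten or more of these steps the class's median, added to the barrier at M06-2X/def2-TZVP, gave the barrier at ωB97M-V/def2-TZVP to within 1.4 kcal/mol: on a next step of the class computed alike allow for that much. On this step itself 60.9 kcal/mol with the median added gives 57.3 kcal/mol, 0.0 kcal/mol from the 57.3 kcal/mol at ωB97M-V/def2-TZVP: within that allowance; taken as it is, the barrier at M06-2X/def2-TZVP misses that at ωB97M-V/def2-TZVP by 3.6 kcal/mol; this step is one of the 112 steps counted.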